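`C[C:5](C)=[C:4](C)[CH:3](C)[CH:6]=O`

A: Start with the bonds. C5-C6 forms and C6-C3 breaks: the formyl carbon C6 leaves C3 and lands on C5. In the same step C4-C3 rises to a double bond and C5-C4 drops to a single bond.

B: Then the aldehyde group walks across the three-carbon unit C3, C4, C5. Show me both ends.

A: The reactant is `C[C:5](C)=[C:4](C)[CH:3](C)[CH:6]=O`, the product `C[C:5](C)([CH:6]=O)/[C:4](C)=[CH:3]\C`. C5 carries two methyl groups on both sides of the arrow, and in the product it is quaternary, holding the formyl group as well.

B: And the shape at the top of the path?

A: At the saddle point the reacting atoms C3, C4, C5 and C6 form a ring of four atoms. The saddle point and the minima on both sides of it were optimised at B3LYP-D3(BJ)/def2-SVP; every other level enters as a single point on those geometries.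

B: Then two things are open. How high is the barrier at the level of the geometries? What do the other levels give for it?

A: The convention comes before any value: what follows is electronic energy at B3LYP-D3(BJ)/def2-SVP in the gas phase wherever nothing else is named, with each barrier counted from the minimum at the reactant end of the path.

B: Good. Now the barrier at each level in turn.

A: For this formyl shift, on the geometries optimised at B3LYP-D3(BJ)/def2-SVP, the saddle point's and those of the minima on both sides, the barrier in electronic energy above the minimum at the reactant end of the path in the gas phase comes to 49.1 kcal/mol at B3LYP-D3(BJ)/def2-SVP, 49.4 kcal/mol at B3LYP/def2-SVP, 48.2 kcal/mol at M06-2X/def2-TZVP and 50.3 kcal/mol at ωB97M-V/def2-TZVP.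

B: What about the energy between the two minima?

A: With the geometries' own level the calculation finds a 1.2 kcal/mol reaction energy in electronic energy between the minima at the two ends of the path at B3LYP-D3(BJ)/def2-SVP in the gas phase. Stripped of the dispersion term, it yields a 2.1 kcal/mol reaction energy in electronic energy between the minima at the two ends of the path at B3LYP/def2-SVP//B3LYP-D3(BJ)/def2-SVP in the gas phase. Next comes a 0.5 kcal/mol reaction energy in electronic energy between the minima at the two ends of the path at M06-2X/def2-TZVP//B3LYP-D3(BJ)/def2-SVP in the gas phase. The remaining level has a 0.7 kcal/mol reaction energy in electronic energy between the minima at the two ends of the path at ωB97M-V/def2-TZVP//B3LYP-D3(BJ)/def2-SVP in the gas phase.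

B: Back to the barrier, then. What does the dispersion term do to it?

A: Here, at B3LYP-D3(BJ)/def2-SVP, in electronic energy, the D3(BJ) dispersion term moves the barrier, counted from the minimum at the reactant end of the path, by 0.3 kcal/mol, which counts as about the same.

B: And the two single-point levels with the other basis set, in the same order as before?

A: For the one, in electronic energy in the gas phase, the change from B3LYP-D3(BJ)/def2-SVP to M06-2X/def2-TZVP//B3LYP-D3(BJ)/def2-SVP moves the barrier, counted from the minimum at the reactant end of the path, by 0.8 kcal/mol, which counts as about the same.

B: And for the other?

A: There, in electronic energy in the gas phase, the change from B3LYP-D3(BJ)/def2-SVP to ωB97M-V/def2-TZVP//B3LYP-D3(BJ)/def2-SVP raises the barrier, counted from the minimum at the reactant end of the path, by 1.2 kcal/mol.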